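Read the drawing first: `COC[N:7]=[N+:6]=[N-:4].C/[CH:2]=[CH:3]\OC(F)(F)F>>COC[N:7]1[N:6]=[N:4][C@@H:2](C)[C@H:3]1OC(F)(F)F`. On the azide, N7 carries the methoxymethyl group and N4 is the bare terminal nitrogen. On the alkene, C2 carries a methyl group and C3 carries the trifluoromethoxy group, and the two groups are cis. Two bonds form, N7-C3 and N4-C2. C3-C2 drops to a single bond, and so does N7-N6. The product is a ring of five atoms.

As drawn, from left to right, this step is a 1,3-dipolar cycloaddition of an azide to an alkene.

The forecaster reasoned that the trifluoromethyl group pulled the lone pairs off the oxygen. It thought the alkene would be neither strongly electron-rich nor strongly electron-poor, so the match of frontier orbitals with a simple alkyl azide should be mediocre. The barrier should then sit in the ordinary range for azides adding to unactivated alkenes. The forecaster expected the cis groups and the methoxymethyl group on N7 to push it somewhat higher. The forecaster reasoned that trading one nitrogen-nitrogen pi bond and one carbon-carbon pi bond for two new single bonds to nitrogen would release plenty of energy. It expected the new ring, the cis groups on neighbouring carbons and the lost conjugation of the alkene to trim that release.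

Now for the climb itself. The level is ωB97M-V/def2-TZVP//B3LYP-D3(BJ)/def2-SVP in the gas phase, the energies are given in electronic energy and a barrier is counted from the separated molecules, unless something else is named. The calculation finds a 20.8 kcal/mol barrier at ωB97M-V/def2-TZVP//B3LYP-D3(BJ)/def2-SVP in the gas phase, in electronic energy, above the separated molecules. The blind forecast of 23.0 kcal/mol for the barrier in electronic energy above the separated molecules at ωB97M-V/def2-TZVP//B3LYP-D3(BJ)/def2-SVP in the gas phase was 2.2 kcal/mol too high.

A chemist planning a reaction wants to know what that figure becomes in other kinds of energy. With zero-point energy the value is a 21.9 kcal/mol barrier at ωB97M-V/def2-TZVP//B3LYP-D3(BJ)/def2-SVP in the gas phase, in electronic energy with zero-point energy, above the separated molecules. Enthalpy comes next, with a 21.2 kcal/mol barrier at ωB97M-V/def2-TZVP//B3LYP-D3(BJ)/def2-SVP in the gas phase, in enthalpy, above the separated molecules. Free energy in the harmonic treatment brings a 36.0 kcal/mol barrier at ωB97M-V/def2-TZVP//B3LYP-D3(BJ)/def2-SVP in the gas phase, in free energy (harmonic, 1 atm), above the separated molecules. Treating the low modes after Grimme gives a 36.3 kcal/mol barrier at ωB97M-V/def2-TZVP//B3LYP-D3(BJ)/def2-SVP in the gas phase, in free energy (low modes after Grimme, 1 atm), above the separated molecules.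

The standard state of a free energy for dissolved species is the reference concentration at which each species is counted, a fixed number of moles per litre in place of a fixed gas pressure. On that footing the harmonic treatment gives a 34.1 kcal/mol barrier at ωB97M-V/def2-TZVP//B3LYP-D3(BJ)/def2-SVP in the gas phase, in free energy (harmonic, 1 M), above the separated molecules. With the Grimme treatment the value is a 34.4 kcal/mol barrier at ωB97M-V/def2-TZVP//B3LYP-D3(BJ)/def2-SVP in the gas phase, in free energy (low modes after Grimme, 1 M), above the separated molecules.

Now keep the structures and change the method. Keeping the structures of the saddle point and of the minima on both sides as B3LYP-D3(BJ)/def2-SVP gave them, the barrier in electronic energy above the separated molecules in the gas phase is 13.4 kcal/mol at B3LYP-D3(BJ)/def2-SVP, 23.4 kcal/mol at M06-2X/def2-TZVP, 13.4 kcal/mol at PBE0-D3(BJ)/def2-SVP, 19.8 kcal/mol at ωB97X-D/6-311+G(d,p) and 20.8 kcal/mol at ωB97M-V/def2-TZVP. Taken one at a time, with B3LYP-D3(BJ)/def2-SVP as the reference, ωB97X-D/6-311+G(d,p)//B3LYP-D3(BJ)/def2-SVP gives a barrier, counted from the separated molecules, that is 6.4 kcal/mol higher, in electronic energy in the gas phase. Likewise, with B3LYP-D3(BJ)/def2-SVP as the reference, M06-2X/def2-TZVP//B3LYP-D3(BJ)/def2-SVP gives a barrier, counted from the separated molecules, that is 10.0 kcal/mol higher, in electronic energy in the gas phase. For the remaining functional, from B3LYP-D3(BJ)/def2-SVP to PBE0-D3(BJ)/def2-SVP//B3LYP-D3(BJ)/def2-SVP the barrier, counted from the separated molecules, moves by 0.0 kcal/mol: the two values count as about the same; both barriers are in electronic energy in the gas phase.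

Solvent comes last. With toluene, going from the gas phase to a conductor-like polarizable continuum model of toluene at B3LYP-D3(BJ)/def2-SVP, in electronic energy, moves the barrier, counted from the separated molecules, by 0.9 kcal/mol: the two values count as about the same. Switching the model, going from the gas phase to the SMD (solvation model based on density) continuum model of toluene at B3LYP-D3(BJ)/def2-SVP, in electronic energy, moves the barrier, counted from the separated molecules, by 0.6 kcal/mol: the two values count as about the same. With acetonitrile, going from the gas phase to a conductor-like polarizable continuum model of acetonitrile at B3LYP-D3(BJ)/def2-SVP, in electronic energy, raises the barrier, counted from the separated molecules, by 1.4 kcal/mol. Switching the model again, going from the gas phase to the SMD (solvation model based on density) continuum model of acetonitrile at B3LYP-D3(BJ)/def2-SVP, in electronic energy, moves the barrier, counted from the separated molecules, by 0.1 kcal/mol: the two values count as about the same.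

That leaves the product. The step gives a -24.1 kcal/mol reaction energy at B3LYP-D3(BJ)/def2-SVP in the gas phase, in electronic energy, between the minima at the two ends of the path. It also gives a -28.6 kcal/mol reaction energy at ωB97M-V/def2-TZVP//B3LYP-D3(BJ)/def2-SVP in the gas phase, in electronic energy, between the minima at the two ends of the path. The separated molecules show a -36.1 kcal/mol reaction energy at ωB97M-V/def2-TZVP//B3LYP-D3(BJ)/def2-SVP in the gas phase, in electronic energy, between the separate, relaxed molecules of the two sides. The blind forecast of -28.0 kcal/mol for the reaction energy in electronic energy between the separate, relaxed molecules of the two sides at ωB97M-V/def2-TZVP//B3LYP-D3(BJ)/def2-SVP in the gas phase was 8.1 kcal/mol too high.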